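Look at the two structures with me, and begin where the forecaster began. The forecaster pictured two events joined in one motion. The reactant `[CH3:3]/[CH:9]=[CH:7]\[NH:4][CH:5]1C[CH:2]1O` carries a three-membered ring in which C2 bears the hydroxyl group and C5 bears the nitrogen N4. From N4 the chain runs through C7 and C9 to the methyl carbon C3, which holds H3. In the product `[CH2:3]=[CH:9]/[CH:7]=[NH+:4]\[CH-:5]C[CH2:2]O` the ring is open. C2-C5 breaks, C3-H3 breaks, and C2-H3 forms.

What did the forecaster make of the product? The forecaster thought that a product drawn with separated charges would lie high above the neutral reactant when nothing surrounds it. It reasoned that the transition state should therefore look like the product. To the forecaster this meant that C2-C5 should already be stretched beyond anything still recognisable as a ring bond. The forecaster expected H3 to stand close to C2 but still somewhat long of a finished bond, since it thought that the methyl group would give up its hydrogen reluctantly. The forecaster judged that the hydroxyl group would offer no help, since the hydrogen would land on carbon. The forecaster concluded that opening the small ring could not pay for the charge separation, so the barrier should be very high.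

Now to the optimised saddle point, where the reacting atoms form a ring of seven atoms. How long is the opening ring bond there? It starts with C2-C5 at 1.51 Å at the reactant end of the path, and the saddle point has C2-C5 at 2.12 Å at the transition state. The forecast of 2.25 Å for C2-C5 is 0.13 Å longer than the calculated value and counts as a hit.

And where is the hydrogen? On the side it is leaving you find C3-H3 at 1.47 Å, and on the side it is reaching, C2-H3 at 1.39 Å. For this new bond, the forecast of 1.45 Å for C2-H3 is 0.06 Å longer than the calculated value and counts as a hit.

How far have the bonds come? One convention is needed here: by bond order is meant the Wiberg bond order in the IAO basis, by charge the IAO charge, at B3LYP-D3(BJ)/def2-SVP. With that in hand, C2-C5 stands at 73% of its change in bond order at the transition state, and C3-H3 stands at 56% of its change in bond order. For the bond to C2, C2-H3 stands at 52% of its change in bond order. In the calculation, on average the three forming and breaking bonds stand at 60% of their change in bond order. On where the saddle point lies along the path, the blind forecast that the transition state would be late holds: the transition state is late.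

That leaves the height of the climb. You need to know how energies are quoted: barriers are counted from the minimum at the reactant end of the path; unless something else is named they are given in electronic energy, in the gas phase, at ωB97M-V/def2-TZVP//B3LYP-D3(BJ)/def2-SVP. Between the two ends the computed path has a reaction energy in electronic energy between the minima at the two ends of the path at ωB97M-V/def2-TZVP//B3LYP-D3(BJ)/def2-SVP in the gas phase that comes to 20.7 kcal/mol. How high is the top? The calculation finds a barrier of 68.5 kcal/mol in electronic energy above the minimum at the reactant end of the path at ωB97M-V/def2-TZVP//B3LYP-D3(BJ)/def2-SVP in the gas phase. As to that height, the blind forecast of 55.0 kcal/mol for the barrier in electronic energy above the minimum at the reactant end of the path at ωB97M-V/def2-TZVP//B3LYP-D3(BJ)/def2-SVP in the gas phase lies 13.5 kcal/mol under the calculated value.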